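Start with the groups on and next to the reacting atoms in this reaction: `C[C:7](=[CH2:5])/[CH:9]=[CH:6]/Cl.N#C[C:3]#[CH:2]>>C[C:7]1=[CH:9][C@H:6](Cl)[CH:2]=[C:3](C#N)[CH2:5]1`. As drawn, from left to right, this step is a Diels-Alder reaction with an alkyne as the dienophile. What do you have on the left? The diene `[CH2:5]=[C:7](C)/[CH:9]=[CH:6]/Cl` is a chain of four carbons, C5, C7, C9 and C6, with its double bonds at C5-C7 and C9-C6. C5 is a methylene end, and C7 beside it carries a methyl group. At the other end, C6 carries a chlorine atom and one hydrogen, and C9 carries one hydrogen. The alkyne `[CH:2]#[C:3]C#N` has its triple bond at C3-C2, with a cyano group on C3 and a hydrogen on C2. And on the right? There is one molecule, `C[C:7]1=[CH:9][C@H:6](Cl)[CH:2]=[C:3](C#N)[CH2:5]1`, built on a six-membered carbon ring. Which bonds are new? C5-C3 and C6-C2 form, joining the methylene end to the cyano-bearing carbon and the chlorine-bearing carbon to C2. Which are gone? No bonded pair of atoms comes apart. C5-C7 and C9-C6 drop to single bonds, C3-C2 drops to a double bond, and C7-C9 rises to a double bond. What is new at C6? It is drawn as a stereocentre, with one definite configuration. Electronic energies in the gas phase are used throughout; one set of geometries, optimised at B3LYP-D3(BJ)/def2-SVP, serves both levels; each reaction energy is taken between the separate, relaxed molecules of the two sides. This step's reaction energy is -68.6 kcal/mol at B3LYP-D3(BJ)/def2-SVP and -62.8 kcal/mol at B3LYP-D3(BJ)/def2-TZVP, a shift of +5.8 kcal/mol. In this class, with 121 steps counted, the same change of level shifts the reaction energy by +5.7 kcal/mol in the median, by +4.9 kcal/mol to +8.3 kcal/mol in eight of ten; this step, one of those counted, lies inside that span. For a further step in this class, the reaction energy at B3LYP-D3(BJ)/def2-TZVP is estimated as the one at B3LYP-D3(BJ)/def2-SVP plus 5.7 kcal/mol, usually to within 2.6 kcal/mol (how far that span reaches from its median); it is the shift's spread that the margin measures: how near either level comes to the true value is another matter. For this step the rule yields -68.6 kcal/mol plus 5.7 kcal/mol, that is -62.9 kcal/mol; the value computed at B3LYP-D3(BJ)/def2-TZVP is -62.8 kcal/mol; the two values lie 0.1 kcal/mol apart, inside the margin.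

How often such an estimate holds was counted on some computed cases of the class; for further cases it may hold less often.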